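Which groups sit on or next to the reacting atoms of `C[C:2](=O)[NH:8]C[C:1](O)=[CH2:6]>>C[C:2](=O)[CH2:6][C@@:1]1(O)C[NH:8]1`? C1 bears a hydroxyl group and is double-bonded to the methylene end C6; C2 is a carbonyl carbon with a methyl group; N8 is the amide nitrogen on C2 and bears one hydrogen. A carbon-carbon bond forms, a carbon-nitrogen bond forms, a carbon-nitrogen bond breaks and a carbon-carbon double bond becomes a single bond: this pattern the step shares with the other members of its class, steps that start from one molecule, all from two public data sets, all recomputed alike. The sorting looks at the changing bonds and at which of them share an atom, at nothing beyond in the molecule; the members hold up to 10 non-hydrogen atoms.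

What kind of molecule is the reactant? It is an enol and an amide in one open chain, and a single methylene carbon links N8 to C1.

Which bonds change, and between which atoms? C2-C6 forms, joining the methylene end of the enol to the carbonyl carbon. N8-C2 breaks, and the amide nitrogen leaves that carbon. N8-C1 forms, and C1-C6 drops to a single bond. C1, C6, C2 and N8 are the reacting atoms, and at the saddle point they form a ring of four atoms.

What is new in the product `C[C:2](=O)[CH2:6][C@@:1]1(O)C[NH:8]1`? It holds a three-membered ring of C1, N8 and the former linking methylene carbon, an aziridine. C1 is now a ring carbon bearing the hydroxyl group and C6; C6 is a methylene group joining that ring to the ketone carbon C2, and N8 is a ring nitrogen with its hydrogen.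

Counted from the minimum at the reactant end of the path: electronic energies, gas phase, geometries from B3LYP-D3(BJ)/def2-SVP throughout. This step's barrier reads 71.7 kcal/mol at M06-2X/def2-TZVP and 70.2 kcal/mol at ωB97M-V/def2-TZVP, a move by -1.5 kcal/mol. Eight of ten of the 182 steps of its class computed alike show a move between -2.2 kcal/mol and -0.2 kcal/mol, with a median of -1.1 kcal/mol: this step lies inside that span. For a next step of this class computed alike, add the class's median to its barrier at M06-2X/def2-TZVP and allow 1.1 kcal/mol either way for the barrier at ωB97M-V/def2-TZVP: of the steps counted, eight of ten or more bear that out. If nothing is added, this step's barrier at M06-2X/def2-TZVP is 1.5 kcal/mol off the one at ωB97M-V/def2-TZVP; with the median added the sum reads 70.6 kcal/mol and misses by 0.4 kcal/mol: within the allowance. The 182 steps counted include this step.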